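`COC[C:3]1=[CH:1][CH:4]=[CH:2][C@@H:5]1[B:6](OC)OC>>COC[C:3]1([B:6](OC)OC)[CH:1]=[CH:4][CH:2]=[CH:5]1`

`CO[B:6](OC)[C@H:5]1[CH:2]=[CH:4][CH:1]=[C:3]1c1ccncc1>>CO[B:6](OC)[C:3]1(c2ccncc2)[CH:5]=[CH:2][CH:4]=[CH:1]1`

The pair shown is made of two reactions of a single class: from left to right as drawn, a [1,5]-sigmatropic shift of a boryl group around a cyclopentadiene ring each time. The methoxymethyl member and the 4-pyridyl member share a five-membered carbon ring, numbered alike, and a boryl group made of B6 with two methoxy groups on it. On the left-hand side of each reaction, B6 stands on C5, a ring carbon that also carries a hydrogen and has no double bond. C3 is a doubly bonded ring carbon next to C5, and it bears the group that varies. On the right-hand side, C3 is the ring carbon without a double bond, and it carries both B6 and the varied group, while C5 carries its hydrogen and no boron. In both members, the bond B6-C3 forms and the bond B6-C5 breaks. In the ring, C5-C2 rises to a double bond and C1-C4 rises to a double bond, while C3-C1 drops to a single bond and C4-C2 drops to a single bond. The one changed group is the substituent on C3. In the methoxymethyl member, a methylene carbon is bonded to C3 and carries the oxygen of a methoxy group. In the 4-pyridyl member, a pyridine ring is bonded to C3 through the ring carbon opposite its nitrogen. On the left-hand side, this group sits on an atom whose bonds change and next to C5, the atom that holds B6. On the right-hand side, it shares C3 with B6.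

Structures are not part of the comparison: reactants and products are the gas-phase ones in both media; what is compared throughout is the electronic reaction energy at B3LYP-D3(BJ)/def2-SVP; both reaction energies are defined alike: the difference between the reactant and the product, each at its lowest located minimum, with the left-hand side subtracted; which member has the lower, that is the more negative, reaction energy is said only for differences above 1.0 kcal/mol. In the gas phase, 6.1 kcal/mol is computed as the reaction energy of the methoxymethyl member, 11.2 kcal/mol as that of the 4-pyridyl member; the difference comes to 5.1 kcal/mol, and the lower value belongs to the methoxymethyl member. Taken in a conductor-like polarizable continuum model of acetonitrile, the reaction energy is 6.3 kcal/mol in the methoxymethyl member's case and 10.6 kcal/mol in the 4-pyridyl member's: a difference of 4.3 kcal/mol, and the methoxymethyl member lies lower. The difference, the 4-pyridyl member's reaction energy less the methoxymethyl member's, is itself a reaction energy: that of a formal exchange, the 4-pyridyl member's reaction run forwards and the methoxymethyl member's run backwards. The shifts from the gas phase to the conductor-like model of acetonitrile are +0.2 kcal/mol (the methoxymethyl member) and -0.6 kcal/mol (the 4-pyridyl member): the difference goes from +5.1 kcal/mol to +4.3 kcal/mol, a change of 0.8 kcal/mol. The count for this class covers 65 pairs built from 50 reactions: one reaction energy shifts by 0.2 kcal/mol and a pair's difference by 0.3 kcal/mol (median sizes); in eight pairs out of ten the difference changes by 0.9 kcal/mol at most; a lower member can be named in the gas phase in 47 pairs: in the conductor-like model of acetonitrile the same member is lower in 46, the other in none, and the call is too close in 1; that count includes this pair. Looking ahead to the next pair of this class, estimate the difference in the conductor-like model of acetonitrile by the one in the gas phase; eight times out of ten the two lie within 0.9 kcal/mol; the lower member stays the lower in 46 of 47 pairs that can be ranked; here the difference is no steadier than a single reaction energy, whose median shift is 0.2 kcal/mol against 0.3 kcal/mol; whether the continuum model is right in itself, these counts do not say. The rule, applied to this pair, misses by 0.8 kcal/mol, within the 0.9 kcal/mol allowed; and the methoxymethyl member keeps the lower reaction energy from the gas phase to the conductor-like model of acetonitrile.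

How often such an estimate holds was counted on some computed cases of the class; for further cases it may hold less often.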